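`Fc1cccc([C:6]([CH:4]=[C:10]=[O:7])=[O:9])c1.C[C:8]#[CH:2]`

The bonds to be made are O9-C2 and C10-C8, and the drawing marks none as broken, in the reaction `Fc1cccc([C:6]([CH:4]=[C:10]=[O:7])=[O:9])c1.C[C:8]#[CH:2]>>C[c:8]1[c:10](=[O:7])[cH:4][c:6](-c2cccc(F)c2)[o:9][cH:2]1`. The step drawn here, read from left to right, is a [4+2] cycloaddition of an alpha-oxoketene with an alkyne to a 4H-pyran-4-one.

One reactant holds a ketone carbonyl, with O9 double-bonded to C6, and a ketene unit, in which C4 is double-bonded to C10 and C10 is double-bonded to O7; a single bond, C6-C4, joins the two units. Beyond these atoms, C6 bears a phenyl ring with a fluorine at a meta position, and C4 bears one hydrogen. The other reactant is a terminal alkyne: a triple bond joins C2, which bears one hydrogen, to C8, which bears a methyl group. The carbonyl oxygen O9 attaches to the terminal carbon C2, and the central ketene carbon C10 attaches to the methyl-bearing carbon C8. O9-C6 drops to a single bond, and C4-C10 drops to a single bond. C6-C4 rises to a double bond. C2-C8 drops to a double bond. The product is a six-membered ring of five carbons and one oxygen, with O9 as the ring oxygen, flanked by C2 and C6. O7 stands outside the ring as the carbonyl oxygen on C10, whose ring neighbours are C4 and C8.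

The geometries are those optimised in the gas phase, and a solvent model enters by single-point energies on them; one level serves throughout, B3LYP-D3(BJ)/def2-SVP, and the energies are electronic; barriers are heights above the separated molecules. This step has a barrier of 16.3 kcal/mol in the gas phase and one of 18.1 kcal/mol in a conductor-like polarizable continuum model of toluene, a shift of +1.8 kcal/mol with the change of medium. In the class as counted, 277 steps, the shifts centre on a median of +1.4 kcal/mol, with eight of ten inside +0.8 kcal/mol to +1.8 kcal/mol; this step, itself counted, lies at the upper edge of that span. Where a further step of this class comes in, to get the barrier in the conductor-like model of toluene, add 1.4 kcal/mol to the one in the gas phase; the margin on that is 0.6 kcal/mol, the farthest that the span runs from its median; no error of a continuum model is in that margin, only the spread of the shift. For the step at hand, 16.3 kcal/mol plus 1.4 kcal/mol gives 17.7 kcal/mol, while the conductor-like model of toluene gives 18.1 kcal/mol, so that 0.4 kcal/mol lies between the two, inside the margin; with nothing added the gap would be 1.8 kcal/mol. On the same geometries the more reliable ωB97M-V/def2-TZVP gives this step a gas-phase barrier of 24.6 kcal/mol.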